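A: The forecaster could see the structures, the bonds that change, the level and the medium. It could see no number of the calculation. Here is the step: `CO[C@@H]1[C@@H](C=O)[C@H:3]2[N:2]=[N:7][C@@H:8]1[CH:4]=[N:1]2>>CO[C@@H]1[C@@H](C=O)[CH:3]=[N:1][CH:4]=[CH:8]1.[N:7]#[N:2]`. The step drawn here, read from left to right, is a retro-Diels-Alder loss of dinitrogen from the bridged adduct of an azine and an alkene or allene.

B: What does the drawing itself demand?

A: C3 and C8 are the bridgeheads. One bridge is N2 and N7, one is N1 and C4, and one is the pair of carbons bearing the aldehyde and the methoxy group. The aldehyde group stands on the carbon next to C3, the methoxy group on the carbon next to C8. C8-N7 and N2-C3 break, and N7 leaves with N2 as dinitrogen. C3-N1 rises to a double bond, C8-C4 rises to a double bond, N7-N2 rises to a triple bond, and N1-C4 drops to a single bond. The ring left behind has six atoms.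

B: What did the forecaster make of the energy balance?

A: The forecaster reasoned that a bicycle with a weak azo link would collapse into a conjugated ring and very stable dinitrogen. The forecaster concluded that the transition state would be early, with the new double bonds barely begun.

B: Would the two breaking bonds stretch equally?

A: The forecaster expected them to differ. It reasoned that the lone pair on N1 would ease the loosening of N2-C3. C8 was expected to get less help from the methoxy-bearing carbon next to it. N2-C3 should run ahead and be the longer of the two at the transition state.

B: And the height of the barrier?

A: The forecaster expected the cleavage to be inexpensive. It argued that the emerging conjugation and the formation of dinitrogen would keep the barrier down.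

B: Now the calculation. What does the climb come to?

A: For the energies, unless something else is named, barriers are counted from the minimum at the reactant end of the path and given in electronic energy, in the gas phase, at ωB97M-V/def2-TZVP//B3LYP-D3(BJ)/def2-SVP. Over the whole step the calculation has a -34.3 kcal/mol reaction energy between the minima at the two ends of the path, in electronic energy at ωB97M-V/def2-TZVP//B3LYP-D3(BJ)/def2-SVP in the gas phase. The climb to the saddle point comes out as a 10.9 kcal/mol barrier above the minimum at the reactant end of the path, in electronic energy at ωB97M-V/def2-TZVP//B3LYP-D3(BJ)/def2-SVP in the gas phase. The blind forecast of 17.0 kcal/mol for the barrier in electronic energy above the minimum at the reactant end of the path at ωB97M-V/def2-TZVP//B3LYP-D3(BJ)/def2-SVP in the gas phase was 6.1 kcal/mol too high.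

B: Take C8-N7.

A: The reactant has C8-N7 measuring 1.51 Å at the reactant end of the path. The optimised saddle point has C8-N7 measuring 1.84 Å at the transition state. The forecast of 2.10 Å for C8-N7 was 0.26 Å too long.

B: And N2-C3?

A: On the reactant side stands N2-C3 measuring 1.51 Å at the reactant end of the path. The saddle point shows N2-C3 measuring 1.82 Å at the transition state. The forecast of 2.25 Å for N2-C3 was 0.43 Å too long.

B: How far have the two bonds come in bond order?

A: Here by bond order is meant the Wiberg bond order in the IAO basis, by charge the IAO charge, at B3LYP-D3(BJ)/def2-SVP. The saddle point carries a bond order of 0.57 for C8-N7 at the transition state beside a bond order of 0.57 for N2-C3. C8-N7 has made 39% of its change in bond order, and N2-C3 has made 38% of its change in bond order. Along the path C8-N7 and N2-C3 change together, and the path runs in one stage.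

B: What about the rest of the skeleton?

A: The same structure has a bond order of 1.25 for C8-C4 at the transition state and a bond order of 1.28 for C3-N1. Beside them stand a bond order of 2.34 for N7-N2 and a bond order of 1.58 for N1-C4.

B: And the look of the saddle point as a whole?

A: The two breaking bonds have made 39% of their change in bond order on average. The blind forecast that the transition state would be early holds: the saddle point is early.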